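`[CH2:7]=[CH:9][CH:1]=[CH2:2].C[N:5]=[O:4]`

Start at C7 of the chain in `[CH2:7]=[CH:9][CH:1]=[CH2:2].C[N:5]=[O:4]>>C[N:5]1[CH2:7][CH:9]=[CH:1][CH2:2][O:4]1`. Here it carries two hydrogens and is double-bonded to C9. C9 is joined to C1, and C1 is double-bonded to C2, the methylene end of the chain. The partner is `C[N:5]=[O:4]`, with a methyl group on N5 and a double bond from N5 to O4. Now swap one hydrogen on C7 for a group, and you have any of the other eleven members. The group that varies sits directly on a reacting atom, and C9, C1, C2, N5 and O4 keep the same neighbours in all twelve.

What do all twelve share? C7-N5 forms, and C2-O4 forms. C9-C1 rises to a double bond. C7-C9 drops to a single bond, C1-C2 drops to a single bond, and N5-O4 drops to a single bond. The atoms C7, C9, C1, C2, O4 and N5 make up a ring of six atoms at the transition state in every member. In each product, N5 stays bonded to O4, and the varied group stands on C7, right next to N5.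

How would you sort the members? Ask which atom joins the group to C7. In the hydrogen member, that atom is hydrogen itself. The methyl and cyclopropyl groups join through a saturated carbon, the second one through a ring of three carbons. The 2-thienyl, acetyl and cyano groups join through a carbon that belongs to a multiple bond; in `C=C/C=C/c1cccs1` that carbon sits in a five-membered ring that also holds a sulfur. In `C=C/C=C/[N+](=O)[O-]` the joining atom is the nitrogen of the nitro group, with its formal plus charge, and one oxygen carries a formal minus charge. The acetoxy group joins through oxygen, the ethylthio group through sulfur, and the fluoro, chloro and bromo groups through the halogen.

That gives you two open questions. How high is the climb for each member? And which other quantity changes along with it?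

Take the energies now. What follows is electronic energy at ωB97M-V/def2-TZVP on geometries from B3LYP-D3(BJ)/def2-SVP in the gas phase wherever nothing else is named, with each barrier counted from the separated molecules. For the whole group the calculation finds a range of 5.0 kcal/mol between the lowest and the highest value of the barrier in electronic energy above the separated molecules at ωB97M-V/def2-TZVP//B3LYP-D3(BJ)/def2-SVP in the gas phase in the series. Begin with the cyano group: the highest barrier in electronic energy above the separated molecules at ωB97M-V/def2-TZVP//B3LYP-D3(BJ)/def2-SVP in the gas phase in the series is 16.6 kcal/mol, for the cyano member. Its neighbour by the sorting above, the 2-thienyl group, goes with the acetyl group: the barrier in electronic energy above the separated molecules at ωB97M-V/def2-TZVP//B3LYP-D3(BJ)/def2-SVP in the gas phase for the 2-thienyl member, 14.6 kcal/mol, and that for the acetyl member, 13.9 kcal/mol, are about the same. Turn to the nitro group, and the calculation gives a barrier for the nitro member of 14.6 kcal/mol in electronic energy above the separated molecules at ωB97M-V/def2-TZVP//B3LYP-D3(BJ)/def2-SVP in the gas phase. Set the hydrogen member beside a halogen: the barrier in electronic energy above the separated molecules at ωB97M-V/def2-TZVP//B3LYP-D3(BJ)/def2-SVP in the gas phase for the hydrogen member, 13.8 kcal/mol, and that for the bromo member, 13.7 kcal/mol, are about the same. The chloro group comes out with a barrier for the chloro member of 13.6 kcal/mol in electronic energy above the separated molecules at ωB97M-V/def2-TZVP//B3LYP-D3(BJ)/def2-SVP in the gas phase. Oxygen and fluorine on C7 make the next pair: the barrier in electronic energy above the separated molecules at ωB97M-V/def2-TZVP//B3LYP-D3(BJ)/def2-SVP in the gas phase for the acetoxy member, 11.8 kcal/mol, and that for the fluoro member, 11.6 kcal/mol, are about the same. Sulfur and saturated carbon make another: the barrier in electronic energy above the separated molecules at ωB97M-V/def2-TZVP//B3LYP-D3(BJ)/def2-SVP in the gas phase for the ethylthio member, 12.8 kcal/mol, and that for the methyl member, 12.4 kcal/mol, are about the same. For the cyclopropyl group you get a barrier for the cyclopropyl member of 12.8 kcal/mol in electronic energy above the separated molecules at ωB97M-V/def2-TZVP//B3LYP-D3(BJ)/def2-SVP in the gas phase.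

Two new bonds are on their way at each saddle point, and you can ask how far each has come. Fix the terms for that: the bond orders are of Wiberg's kind, in the IAO basis and the charges are IAO charges, at B3LYP-D3(BJ)/def2-SVP. Where on the path does the saddle point stand? The transition state is early in all twelve members. Look at a member with a multiple bond on C7: C7-N5 has covered 51% of the way to its product bond order at the transition state of the cyano member, and C2-O4 has covered 19% of the way to its product bond order. Now turn to a halogen: C7-N5 has covered 40% of the way to its product bond order at the transition state of the fluoro member, and C2-O4 has covered 13% of the way to its product bond order.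

Next, take one quantity at a time, beginning with the energy of the whole ring closure. Across the twelve ring closures, in rising order of the reaction energy in electronic energy between the separate, relaxed molecules of the two sides at ωB97M-V/def2-TZVP//B3LYP-D3(BJ)/def2-SVP in the gas phase: the fluoro member, -40.5 kcal/mol, and the bromo member, -40.1 kcal/mol, about the same; the chloro member, -38.7 kcal/mol, and the acetoxy member, -38.2 kcal/mol, about the same; the hydrogen member, -35.2 kcal/mol, and the nitro member, -34.9 kcal/mol, and the ethylthio member, -34.4 kcal/mol, about the same; the 2-thienyl member, -32.6 kcal/mol, and the acetyl member, -32.4 kcal/mol, and the methyl member, -31.9 kcal/mol, about the same; the cyano member, -30.6 kcal/mol, and the cyclopropyl member, -30.6 kcal/mol, about the same. Does the reaction energy go along with the barrier here?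

Among the twelve members, in twenty-three of the thirty-one pairs that differ in both, the lower barrier in electronic energy above the separated molecules at ωB97M-V/def2-TZVP//B3LYP-D3(BJ)/def2-SVP in the gas phase goes with the lower reaction energy between the separate, relaxed molecules of the two sides, in the other eight with the higher: the two do not go one way together; in six further pairs the barrier differs though the reaction energy does not.

Next comes the atom that carries the group. What charge does C7 hold at the saddle point in each family of your sorting? Begin with hydrogen and the saturated carbon groups, where you find -0.20 e on C7 at the transition state of the hydrogen member, -0.03 e on C7 at the transition state of the methyl member and -0.03 e on C7 at the transition state of the cyclopropyl member. The groups joined through a carbon of a multiple bond give -0.05 e on C7 at the transition state of the 2-thienyl member, -0.11 e on C7 at the transition state of the acetyl member and -0.10 e on C7 at the transition state of the cyano member. Nitrogen, oxygen and sulfur on C7 bring -0.02 e on C7 at the transition state of the nitro member, 0.13 e on C7 at the transition state of the acetoxy member and -0.16 e on C7 at the transition state of the ethylthio member. The halogens bring 0.23 e on C7 at the transition state of the fluoro member, -0.06 e on C7 at the transition state of the chloro member and -0.12 e on C7 at the transition state of the bromo member. Does the charge on C7 go along with the barrier here?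

Among the twelve members, in twenty-six of the thirty-one pairs that differ in both, the lower barrier in electronic energy above the separated molecules at ωB97M-V/def2-TZVP//B3LYP-D3(BJ)/def2-SVP in the gas phase goes with the more positive charge on C7 at the transition state, in the other five with the more negative; in six further pairs the barrier differs though that charge does not.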